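Which bonds have to be made and broken between the labelled atoms in `CC(=O)[C:2]#[N+:5][O-:3].CO[CH:6]=[CH2:1]>>CO[C@@H:6]1[C:2](C(C)=O)=[N:5][O:3][CH2:1]1`?

As drawn, from left to right, this step is a 1,3-dipolar cycloaddition of a nitrile oxide to an alkene.

C2-C6 and O3-C1 are the two new bonds on the product side. C2-N5, a triple bond in the nitrile oxide, drops to a double bond, and C6-C1, the double bond of the alkene, drops to a single bond. As drawn, no bond between two labelled atoms is gone outright.

On the left stands the nitrile oxide, a chain of C2, N5 and O3 with a formal positive charge on N5 and a formal negative charge on O3. C2 carries an acetyl group, bonded to it through the carbonyl carbon. Beside it stands the alkene, methyl vinyl ether: C6 bears the methoxy group and one hydrogen, and C1 is a methylene end.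

On the right stands one neutral molecule built on a five-membered ring, read round as C2, N5, O3, C1 and C6. N5 and O3 carry formal charges on the left alone. The acetyl and methoxy groups sit on neighbouring ring atoms, C2 and C6. In the product, C6 is a stereocentre, with hydrogen, the methoxy group, C1 and C2 as its four different substituents, and it is drawn as one configuration.

Both levels are run on one set of geometries, from B3LYP-D3(BJ)/def2-SVP; by reaction energy is meant the difference between the separate, relaxed molecules of the two sides; the comparison is of electronic energies in the gas phase. For this step the calculation gives a reaction energy of -44.7 kcal/mol at M06-2X/def2-TZVP and of -48.1 kcal/mol at ωB97M-V/def2-TZVP; the shift is -3.4 kcal/mol. For this class (1,539 counted steps), shifts run from -5.1 kcal/mol to -3.3 kcal/mol in eight cases of ten, with a median of -4.3 kcal/mol; this step, one of those counted, lies inside that span. As to a further step of the class, the estimate of the reaction energy at ωB97M-V/def2-TZVP is the value at M06-2X/def2-TZVP less 4.3 kcal/mol; 1.0 kcal/mol is the margin, as far as that span reaches from the median; what the margin covers is the shift's spread among the counted steps, not the error of either level. This step by the rule: -44.7 kcal/mol less 4.3 kcal/mol comes to -49.0 kcal/mol; the value computed at ωB97M-V/def2-TZVP is -48.1 kcal/mol, a gap of 0.9 kcal/mol, inside the margin.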